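`Cl[C:5]1=[CH:2]C[CH:8]=[CH:3]1.O=[N+]([O-])[CH:7]=[CH2:9]`

Two bonds have to be made: C2-C9 forms and C8-C7 forms. Nothing is broken outright. C2 and C8 are the outer carbons of the diene unit in `Cl[C:5]1=[CH:2]C[CH:8]=[CH:3]1`, a five-membered ring that carries chlorine on C5. C9 and C7 are the two alkene carbons of `O=[N+]([O-])[CH:7]=[CH2:9]`, and C7 bears the nitro group.

What happens to the double bonds? C2-C5 drops to a single bond, C3-C8 drops to a single bond and C9-C7 drops to a single bond, while C5-C3 rises to a double bond. The product is the bicyclic `O=[N+]([O-])[C@H:7]1[C@@H:8]2C[C@@H:2]([C:5](Cl)=[CH:3]2)[CH2:9]1`, with the chlorine still on C5.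

What does the saddle point look like? The reacting atoms C2, C5, C3, C8, C7 and C9 form a ring of six atoms there, and the approach is endo.

Where do the geometries come from, and how are the energies counted? For all that comes next, the level is B3LYP-D3(BJ)/def2-SVP in the gas phase and the energies are given in electronic energy, unless something else is named; a barrier is counted from the separated molecules. The saddle point and the minima on both sides were optimised at that level, and every other level named below is a single point on those structures.

How high is the barrier, and what does a change of level do to it? These are the open questions.

The shifts come before the barriers. With the other basis set, set against B3LYP-D3(BJ)/def2-SVP, B3LYP-D3(BJ)/6-31G(d)//B3LYP-D3(BJ)/def2-SVP moves the barrier, counted from the separated molecules, by 0.0 kcal/mol, which counts as about the same, both in electronic energy in the gas phase.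

What does the third level do to the number? Here, set against B3LYP-D3(BJ)/def2-SVP, ωB97M-V/def2-TZVP//B3LYP-D3(BJ)/def2-SVP raises the barrier, counted from the separated molecules, by 6.4 kcal/mol, both in electronic energy in the gas phase.

Now the barriers themselves, in the same order of levels. The geometry's own level yields a 3.5 kcal/mol barrier in electronic energy above the separated molecules at B3LYP-D3(BJ)/def2-SVP in the gas phase.

The single point with the second basis set comes out as a 3.5 kcal/mol barrier in electronic energy above the separated molecules at B3LYP-D3(BJ)/6-31G(d)//B3LYP-D3(BJ)/def2-SVP in the gas phase.

For the third level the calculation finds a 10.0 kcal/mol barrier in electronic energy above the separated molecules at ωB97M-V/def2-TZVP//B3LYP-D3(BJ)/def2-SVP in the gas phase.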